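On the board we have two separate molecules, shown in `O[C:6](O)=[NH:7].C[CH:4]=[CH2:8]>>C[CH:4]1[C:6](O)(O)[NH:7][CH2:8]1`. One is an alkene with a methyl group on one end of its double bond; the other is an imine carbon carrying two hydroxyl groups. Two bonds form, C4-C6 and C8-N7, and a ring of four atoms closes in the product. To fix the names, partner A is `[CH2:8]=[CH:4]C`, which bears C4 and C8, and partner B is `[NH:7]=[C:6](O)O`, which bears C6 and N7. Where the path starts, the reactant end of the path is one complex in which the two partners lie side by side.

In e, and in the order reactant end of the path, transition state, product end, the labelled atoms bear these IAO charges, at B3LYP-D3(BJ)/def2-SVP: C4 -0.12, -0.35, -0.13; C8 -0.29, -0.09, -0.14; N7 -0.56, -0.62, -0.45; C6 0.53, 0.62, 0.49. C4 is the alkene carbon that carries the methyl group, and of the three places it is at the transition state that C4 is most negative: by 0.23 e against the reactant end of the path, by 0.22 e against the product end. C8 is the methylene end of the same double bond, the carbon that meets the imine nitrogen, and among the labelled atoms C8 has become more positive by 0.20 e on the way to the transition state, more than any other.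

Once more in the order reactant end of the path, transition state, product end, the bonds that change have these Wiberg orders (IAO basis, at B3LYP-D3(BJ)/def2-SVP): C4-C6 0.00, 0.28, 0.92; C8-N7 0.00, 0.43, 1.00; C4-C8 1.97, 1.27, 0.99; C6-N7 1.79, 1.21, 0.98. C4-C6 joins the methyl-bearing carbon to the carbon with the two hydroxyl groups, and in the mode that belongs to the single imaginary frequency of 1240i cm-1 at the transition state, C4-C6 has the largest share of the stretching of the two forming bonds: 62%. Both double bonds, C4-C8 in the alkene and C6-N7 in the imine, are drawn single in the ring, and each molecule has to change its shape on the way: to reach its shape at the transition state partner B needs 18.5 kcal/mol of electronic energy and partner A 12.4 kcal/mol at B3LYP-D3(BJ)/def2-SVP in the gas phase: the larger part of the distortion is partner B's. Beside that cost the calculation places an electronic interaction energy of 32.2 kcal/mol between the two distorted partners at the transition state at B3LYP-D3(BJ)/def2-SVP in the gas phase.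

Added up over the changing bonds that end at one atom, the Wiberg orders at the reactant end of the path, at the transition state and at the product end come to: C4 (C4-C6 and C4-C8): 1.97, 1.55, 1.91, lowest at the transition state; C8 (C8-N7 and C4-C8): 1.97, 1.70, 1.99, lowest at the transition state. Of every 100 labelled atoms, in the steps computed for this set as this one was, that have two or more changing bonds and are more negative at the transition state than at either end of the path, the sum of these bonds' orders is lowest at the transition state, by 0.10 or more against both ends, in 95, neither lowest nor highest by that much in 5, and highest in 0; C4 is one of the 95 with the lowest sum at the transition state.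

For the closure of the ring through C4-C6 and C8-N7 we arrive at a barrier of 67.1 kcal/mol in electronic energy above the separated molecules at ωB97M-V/def2-TZVP//B3LYP-D3(BJ)/def2-SVP in the gas phase.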